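`C[Si](C)(C)[C:9]([CH:4]=[CH2:2])=[CH2:8].O=[N+]([O-])[CH:1]=[CH2:7]`

Six carbons make up the ring in which everything happens: C2, C4, C9 and C8 from the diene `C=CC(=C)[Si](C)(C)C`, and C1 and C7 from the nitroalkene `C=C[N+](=O)[O-]`. Written with labels, the step is `C[Si](C)(C)[C:9]([CH:4]=[CH2:2])=[CH2:8].O=[N+]([O-])[CH:1]=[CH2:7]>>C[Si](C)(C)[C:9]1=[CH:4][CH2:2][CH2:7][C@@H:1]([N+](=O)[O-])[CH2:8]1`. C9 carries the trimethylsilyl group and C1 the nitro group. Two bonds form, C2-C7 and C8-C1. C2-C4 drops to a single bond, C9-C8 drops to a single bond, and C7-C1 drops to a single bond. C4-C9 rises to a double bond. The product `C[Si](C)(C)[C:9]1=[CH:4][CH2:2][CH2:7][C@@H:1]([N+](=O)[O-])[CH2:8]1` is a cyclohexene in which the nitro-bearing carbon is joined through the methylene C8 to the silyl-bearing carbon. The located saddle point is the exo one.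

How high is the barrier? And which of the several numbers that go by that name is meant? A convention has to come before any figure: the level is ωB97M-V/def2-TZVP//B3LYP-D3(BJ)/def2-SVP in the gas phase and the energies are given in electronic energy, unless something else is named; a barrier is counted from the separated molecules.

On that footing the calculation gives a barrier in electronic energy above the separated molecules at ωB97M-V/def2-TZVP//B3LYP-D3(BJ)/def2-SVP in the gas phase that comes to 14.1 kcal/mol. This is the bare climb on the energy surface. What does each further kind of energy do to it?

With the vibrations of the resting molecules counted in, the same saddle point shows a barrier in electronic energy with zero-point energy above the separated molecules at ωB97M-V/def2-TZVP//B3LYP-D3(BJ)/def2-SVP in the gas phase that comes to 15.9 kcal/mol. The enthalpy of activation is the heat content of the transition state minus that of the starting molecules, thermal terms included. For this step it appears as a barrier in enthalpy above the separated molecules at ωB97M-V/def2-TZVP//B3LYP-D3(BJ)/def2-SVP in the gas phase that comes to 15.2 kcal/mol.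

Next comes the free energy, the quantity that goes into a rate. The computed value is a barrier in free energy (harmonic, 1 atm) above the separated molecules at ωB97M-V/def2-TZVP//B3LYP-D3(BJ)/def2-SVP in the gas phase that comes to 28.6 kcal/mol. As a shift, going from electronic energy to free energy (harmonic, 1 atm) at B3LYP-D3(BJ)/def2-SVP in the gas phase raises the barrier, counted from the separated molecules, by 14.5 kcal/mol. The softest vibrations can be handled in another way, and then one finds a barrier in free energy (low modes after Grimme, 1 atm) above the separated molecules at ωB97M-V/def2-TZVP//B3LYP-D3(BJ)/def2-SVP in the gas phase that comes to 29.7 kcal/mol.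

What do other levels of theory make of the same geometries? Set side by side, with the saddle point and the minima on both sides kept as optimised at B3LYP-D3(BJ)/def2-SVP, the barrier in electronic energy above the separated molecules in the gas phase comes to 6.8 kcal/mol at B3LYP-D3(BJ)/def2-SVP, 5.1 kcal/mol at PBE0-D3(BJ)/def2-SVP, 7.7 kcal/mol at PBE0-D3(BJ)/def2-TZVP, 14.5 kcal/mol at ωB97X-D/def2-TZVP and 14.1 kcal/mol at ωB97M-V/def2-TZVP. Against the geometry's own level, going from B3LYP-D3(BJ)/def2-SVP to PBE0-D3(BJ)/def2-SVP//B3LYP-D3(BJ)/def2-SVP, in electronic energy in the gas phase, lowers the barrier, counted from the separated molecules, by 1.8 kcal/mol. With the same functional in another basis, going from B3LYP-D3(BJ)/def2-SVP to PBE0-D3(BJ)/def2-TZVP//B3LYP-D3(BJ)/def2-SVP, in electronic energy in the gas phase, moves the barrier, counted from the separated molecules, by 0.8 kcal/mol, which counts as about the same. For one of the range-separated functionals, going from B3LYP-D3(BJ)/def2-SVP to ωB97X-D/def2-TZVP//B3LYP-D3(BJ)/def2-SVP, in electronic energy in the gas phase, raises the barrier, counted from the separated molecules, by 7.6 kcal/mol.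

One choice remains, the standard state. Keeping the alternative treatment of soft modes, the saddle point stands at a barrier in free energy (low modes after Grimme, 1 M) above the separated molecules at ωB97M-V/def2-TZVP//B3LYP-D3(BJ)/def2-SVP in the gas phase that comes to 27.8 kcal/mol. With the plain harmonic treatment, the figure is a barrier in free energy (harmonic, 1 M) above the separated molecules at ωB97M-V/def2-TZVP//B3LYP-D3(BJ)/def2-SVP in the gas phase that comes to 26.7 kcal/mol.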